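A poor match, the forecaster thought on seeing `CC(C)[N:6]=[N+:8]=[N-:4].CC[C:3](C)=[CH2:7]>>CC[C@@:3]1(C)[N:6](C(C)C)[N:8]=[N:4][CH2:7]1`. As drawn, from left to right, this step is a 1,3-dipolar cycloaddition of an azide to an alkene. Partner A is `CC(C)[N:6]=[N+:8]=[N-:4]`, which bears N4, N6 and N8, and partner B is `[CH2:7]=[C:3](C)CC`, which bears C3 and C7.

Before you follow that thought, read the drawing for yourself. What is attached to what? N6 carries the isopropyl group, N8 is the middle nitrogen, and N4 is the free end of the azide. In the alkene, C7 is the methylene end, and C3 carries a methyl and an ethyl group. Which bonds have to form? Two of them: N6-C3 and N4-C7. The product is a five-membered ring of three nitrogens and two carbons, with the isopropyl group on N6 right beside the ring carbon that bears the methyl and the ethyl group.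

Now follow the forecaster. How high should the climb be? The forecaster reasoned that an alkyl azide would be only weakly activated and that an unactivated alkene would be a poor partner for it. Placing N6 with its isopropyl group on C3 with its two alkyl groups should raise the barrier somewhat further.

What about the two new bonds? The forecaster expected them to come out unequal. It reasoned that the azide terminus N4 would attack the unsubstituted end C7 as a nucleophile, but that polarity is probably mistaken, since the terminal nitrogen is an azide's electrophilic end. It also argued that C3 should stabilise developing positive character well. N4-C7 should therefore be the shorter bond at the transition state. N6-C3 should stay long, hindered from both sides by the isopropyl group and the two alkyl groups.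

And the look of the transition state? The forecaster judged that both bonds would still be partial there. The forecaster concluded that a barrier of this kind and a moderately exothermic step would make the transition state central.

Now open the calculation. The saddle point has a single imaginary frequency of 360i cm-1, and the path runs in one stage. A word on how to read what comes next: unless the sentence names something else, read every energy as electronic energy at ωB97M-V/def2-TZVP on geometries from B3LYP-D3(BJ)/def2-SVP in the gas phase and every barrier as measured from the complex of the two partners.

How high is the climb? Level after level on the same structures (the saddle point and the minima on both sides, from B3LYP-D3(BJ)/def2-SVP), the barrier in electronic energy above the complex of the two partners in the gas phase reads 19.4 kcal/mol at B3LYP-D3(BJ)/def2-SVP, 18.9 kcal/mol at PBE0-D3(BJ)/def2-SVP, 21.5 kcal/mol at PBE0-D3(BJ)/def2-TZVP, 26.3 kcal/mol at ωB97X-D/def2-TZVP and 24.6 kcal/mol at ωB97M-V/def2-TZVP. The blind forecast of 22.0 kcal/mol for the barrier in electronic energy above the complex of the two partners at ωB97M-V/def2-TZVP//B3LYP-D3(BJ)/def2-SVP in the gas phase was 2.6 kcal/mol too low. Over the whole step the path comes to a -25.4 kcal/mol reaction energy between the minima at the two ends of the path, in electronic energy at ωB97M-V/def2-TZVP//B3LYP-D3(BJ)/def2-SVP in the gas phase.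

Now the new bonds, one at a time. The optimised structure has an N6-C3 distance of 2.19 Å at the transition state. The forecast of 2.40 Å for N6-C3 was 0.21 Å too long. The other forming bond comes in with an N4-C7 distance of 2.12 Å. The forecast of 2.15 Å for N4-C7 was 0.03 Å too long, which counts as a hit. The ring of the product closes with an N6-C3 distance of 1.48 Å at the product end of the path and an N4-C7 distance of 1.48 Å.

Which frontier orbitals lie closer across the two molecules? The gap from the HOMO of partner B to the LUMO of partner A at B3LYP-D3(BJ)/def2-SVP, 6.1 eV, is smaller than the gap from the HOMO of partner A to the LUMO of partner B at B3LYP-D3(BJ)/def2-SVP, 7.4 eV. A second note on reading: the charges are IAO charges and the bond orders are of Wiberg's kind, in the IAO basis, at B3LYP-D3(BJ)/def2-SVP. How much charge crosses? Partner A has taken up 0.08 e of charge at the transition state, and partner B has given up 0.08 e of charge at the transition state.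

How far have the bonds come? The transition state carries a bond order of 0.29 for N6-C3 at the transition state and a bond order of 0.38 for N4-C7. Inside partner A and partner B, the same structure has a bond order of 1.44 for N6-N8, a bond order of 2.05 for N8-N4 and a bond order of 1.52 for C3-C7. N6-C3 has made 31% of its change in bond order, and N4-C7 has made 38% of its change in bond order. On average the two forming bonds stand at 34% of their change in bond order, with a synchronicity of 0.89 at the transition state. The blind forecast that the transition state would be central does not hold: this is an early transition state.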